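In the reactant `[CH2:6]=[CH:2][CH2:5][S:7][C:9](=[CH2:3])c1ccc(C(C)=O)cc1`, C9 carries a benzene ring with an acetyl group para to it. C9 is also joined to S7 and doubly bonded to the methylene end C3. S7 bears an allyl chain: C5, then C2, then the methylene end C6, with the double bond between C2 and C6. The new bond C3-C6 forms and S7-C5 breaks. C9-S7 rises to a double bond and C5-C2 rises to a double bond. C3-C9 drops to a single bond and C2-C6 drops to a single bond. The product drawn is `[CH2:5]=[CH:2][CH2:6][CH2:3][C:9](=[S:7])c1ccc(C(C)=O)cc1`. At the transition state the reacting atoms C9, S7, C5, C2, C6 and C3 form a ring of six atoms in a boat.

The forecaster reasoned that a boat should hold C3 and C6 in a more eclipsed approach than a chair, and that its barrier should be higher. It reasoned that sulfur with its long bonds to carbon should lower the barrier of the whole family, and that it should soften the boat penalty. In the forecaster's view the aryl group on C9 should trim the barrier slightly. The forecaster assumed that a carbon-sulfur single bond would give way to a stronger carbon-carbon single bond, and that a carbon-carbon pi bond would give way to a weaker carbon-sulfur pi bond. It concluded that the net change should be mildly downhill, and that conjugation of the new thiocarbonyl group with the aryl ring should add to that.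

For the numbers that follow, barriers are counted from the reactant at its lowest located minimum; unless something else is named they are given in electronic energy, in the gas phase, at ωB97M-V/def2-TZVP//B3LYP-D3(BJ)/def2-SVP. The climb to the boat saddle point comes to a barrier of 31.9 kcal/mol in electronic energy above the reactant at its lowest located minimum at ωB97M-V/def2-TZVP//B3LYP-D3(BJ)/def2-SVP in the gas phase. The blind forecast of 30.0 kcal/mol for the barrier in electronic energy above the reactant at its lowest located minimum at ωB97M-V/def2-TZVP//B3LYP-D3(BJ)/def2-SVP in the gas phase was 1.9 kcal/mol too low, which counts as a hit. Between the two ends of the step, the calculation finds a reaction energy of -2.0 kcal/mol in electronic energy between the separate, relaxed molecules of the two sides at ωB97M-V/def2-TZVP//B3LYP-D3(BJ)/def2-SVP in the gas phase. The blind forecast of -9.0 kcal/mol for the reaction energy in electronic energy between the separate, relaxed molecules of the two sides at ωB97M-V/def2-TZVP//B3LYP-D3(BJ)/def2-SVP in the gas phase was 7.0 kcal/mol too low.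

The same saddle point can be quoted in other kinds of energy. First in line comes a barrier of 31.5 kcal/mol in electronic energy with zero-point energy above the reactant at its lowest located minimum at ωB97M-V/def2-TZVP//B3LYP-D3(BJ)/def2-SVP in the gas phase. Next comes a barrier of 31.0 kcal/mol in enthalpy above the reactant at its lowest located minimum at ωB97M-V/def2-TZVP//B3LYP-D3(BJ)/def2-SVP in the gas phase. The free energy of activation is the difference in Gibbs free energy between the transition state and the reactant, the quantity that enters a rate expression. Its first form here is a barrier of 32.4 kcal/mol in free energy (harmonic, 1 atm) above the reactant at its lowest located minimum at ωB97M-V/def2-TZVP//B3LYP-D3(BJ)/def2-SVP in the gas phase. A separate treatment of the soft vibrations yields a barrier of 32.2 kcal/mol in free energy (low modes after Grimme, 1 atm) above the reactant at its lowest located minimum at ωB97M-V/def2-TZVP//B3LYP-D3(BJ)/def2-SVP in the gas phase. The change of standard state leads to a barrier of 32.4 kcal/mol in free energy (harmonic, 1 M) above the reactant at its lowest located minimum at ωB97M-V/def2-TZVP//B3LYP-D3(BJ)/def2-SVP in the gas phase, and to a barrier of 32.2 kcal/mol in free energy (low modes after Grimme, 1 M) above the reactant at its lowest located minimum at ωB97M-V/def2-TZVP//B3LYP-D3(BJ)/def2-SVP in the gas phase. On the geometry's own functional, going from electronic energy to free energy (harmonic, 1 atm) at B3LYP-D3(BJ)/def2-SVP in the gas phase moves the barrier, counted from the reactant at its lowest located minimum, by 0.6 kcal/mol, which counts as about the same.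

The electronic energy returns for the comparison of functionals. Keeping the structures of the saddle point and of the minima on both sides as B3LYP-D3(BJ)/def2-SVP gave them, the barrier in electronic energy above the reactant at its lowest located minimum in the gas phase is 23.9 kcal/mol at B3LYP-D3(BJ)/def2-SVP, 28.1 kcal/mol at M06-2X/6-31G(d), 25.7 kcal/mol at PBE0-D3(BJ)/def2-SVP, 26.8 kcal/mol at PBE0-D3(BJ)/def2-TZVP and 31.9 kcal/mol at ωB97M-V/def2-TZVP. Pair by pair, set against B3LYP-D3(BJ)/def2-SVP, M06-2X/6-31G(d)//B3LYP-D3(BJ)/def2-SVP raises the barrier, counted from the reactant at its lowest located minimum, by 4.3 kcal/mol, both in electronic energy in the gas phase. In the same way, set against B3LYP-D3(BJ)/def2-SVP, PBE0-D3(BJ)/def2-SVP//B3LYP-D3(BJ)/def2-SVP raises the barrier, counted from the reactant at its lowest located minimum, by 1.8 kcal/mol, both in electronic energy in the gas phase, and set against B3LYP-D3(BJ)/def2-SVP, PBE0-D3(BJ)/def2-TZVP//B3LYP-D3(BJ)/def2-SVP raises the barrier, counted from the reactant at its lowest located minimum, by 2.9 kcal/mol, both in electronic energy in the gas phase.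

Solvent comes last, beginning with the two toluene models: going from the gas phase to a conductor-like polarizable continuum model of toluene at B3LYP-D3(BJ)/def2-SVP, in electronic energy, moves the barrier, counted from the reactant at its lowest located minimum, by 0.6 kcal/mol, which counts as about the same, and going from the gas phase to the SMD (solvation model based on density) continuum model of toluene at B3LYP-D3(BJ)/def2-SVP, in electronic energy, lowers the barrier, counted from the reactant at its lowest located minimum, by 1.2 kcal/mol. The acetonitrile models complete the comparison: going from the gas phase to a conductor-like polarizable continuum model of acetonitrile at B3LYP-D3(BJ)/def2-SVP, in electronic energy, lowers the barrier, counted from the reactant at its lowest located minimum, by 1.3 kcal/mol, and going from the gas phase to the SMD (solvation model based on density) continuum model of acetonitrile at B3LYP-D3(BJ)/def2-SVP, in electronic energy, lowers the barrier, counted from the reactant at its lowest located minimum, by 1.9 kcal/mol.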